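The ring of atoms in which the bonds change can be read from the reaction as drawn, `c1ccc([N-:8][N+:2]#[CH:3])cc1.C=CC[CH:6]=[CH2:9]>>C=CC[C@H:6]1[CH:3]=[N:2][N:8](c2ccccc2)[CH2:9]1`. At the saddle point, the reacting atoms form a ring of five atoms: C3, N2, N8, C9 and C6. As drawn, from left to right, this step is a 1,3-dipolar cycloaddition of a nitrile imine to an alkene.

On the left, N8 carries the phenyl group and the formal negative charge, N2 carries the formal positive charge, and C3 is a terminal carbon with one hydrogen, drawn with a triple bond to N2. In the partner, C9 is the methylene end of a double bond, and C6 is its neighbour, which carries the allyl chain. Two bonds form, C3-C6 and N8-C9. C6-C9 drops to a single bond, and C3-N2, drawn triple on the left, stands as a double bond in the product. The second double bond of the partner stays as drawn, within the allyl chain on C6.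

The saddle point and the minima on both sides were optimised at B3LYP-D3(BJ)/def2-SVP, and each further level discussed here is a single point on those geometries. Two questions are open. How high is the barrier at each level, and how far does each barrier lie from the one at the geometry's own level? What does each level give for the reaction energy? The discussion concerns this one saddle point and these four levels, and it names none of them as correct.

The setting, unless another is named: electronic energy, B3LYP-D3(BJ)/def2-SVP, the gas phase, with a barrier measured from the separated molecules. The calculation places the saddle point at a barrier of 4.4 kcal/mol in electronic energy above the separated molecules at B3LYP-D3(BJ)/def2-SVP in the gas phase. The first single point returns a barrier of 11.1 kcal/mol in electronic energy above the separated molecules at B3LYP/def2-SVP//B3LYP-D3(BJ)/def2-SVP in the gas phase. Turning to a different functional and basis set, the second single point gives a barrier of 7.5 kcal/mol in electronic energy above the separated molecules at M06-2X/6-311+G(d,p)//B3LYP-D3(BJ)/def2-SVP in the gas phase. The third brings a barrier of 9.2 kcal/mol in electronic energy above the separated molecules at ωB97X-D/def2-TZVP//B3LYP-D3(BJ)/def2-SVP in the gas phase.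

Now the reaction energies. For the step as drawn, the optimised structures yield a -65.4 kcal/mol reaction energy in electronic energy between the separate, relaxed molecules of the two sides at B3LYP-D3(BJ)/def2-SVP in the gas phase. The first single point comes to a -57.3 kcal/mol reaction energy in electronic energy between the separate, relaxed molecules of the two sides at B3LYP/def2-SVP//B3LYP-D3(BJ)/def2-SVP in the gas phase. From the second there is a -68.9 kcal/mol reaction energy in electronic energy between the separate, relaxed molecules of the two sides at M06-2X/6-311+G(d,p)//B3LYP-D3(BJ)/def2-SVP in the gas phase. The third provides a -67.5 kcal/mol reaction energy in electronic energy between the separate, relaxed molecules of the two sides at ωB97X-D/def2-TZVP//B3LYP-D3(BJ)/def2-SVP in the gas phase.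

What remains is the distance of each single-point barrier from the geometry's own level, taken in the same sequence. Set against B3LYP-D3(BJ)/def2-SVP, B3LYP/def2-SVP//B3LYP-D3(BJ)/def2-SVP raises the barrier, counted from the separated molecules, by 6.7 kcal/mol; both barriers are in electronic energy in the gas phase. For the second single point, set against B3LYP-D3(BJ)/def2-SVP, M06-2X/6-311+G(d,p)//B3LYP-D3(BJ)/def2-SVP raises the barrier, counted from the separated molecules, by 3.1 kcal/mol; both barriers are in electronic energy in the gas phase. For the third, set against B3LYP-D3(BJ)/def2-SVP, ωB97X-D/def2-TZVP//B3LYP-D3(BJ)/def2-SVP raises the barrier, counted from the separated molecules, by 4.8 kcal/mol; both barriers are in electronic energy in the gas phase.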